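Take the bonds to be made and broken in `CC[N:1]1C[C@H:5]1C>>CC[NH+:1]1C[C-:5]1C`: you make N1-H5 and you break C5-H5. In this step a hydrogen-nitrogen bond forms and a carbon-hydrogen bond breaks; the steps of its class, steps that start from one molecule, taken from two public data sets and computed anew, all share this pattern of bonds between the same elements. Of a structure only the changing bonds, and which of them have an atom in common, decide on membership; 9 non-hydrogen atoms is the largest member's size. What are you looking at on the left? It is a three-membered ring of one nitrogen and two carbons, with N1 and C5 as direct neighbours and a methylene carbon linking them on the other side. N1 carries an ethyl group, so with its two ring bonds it has three bonds to carbon, and it bears no hydrogen and no formal charge. C5 carries a methyl group and H5, and it is drawn as a stereocentre with four different substituents. Where does H5 go? It passes from C5 to N1, the atom next to it in the ring. And what is new on the right? N1 now bears the former H5 and a formal positive charge. C5 has three bonds, to the methyl group and to its two ring neighbours, and it bears a formal negative charge. The two formal charges stand on adjacent atoms, and the net charge of the molecule is zero. Electronic energies in the gas phase, barriers from the minimum at the reactant end of the path; both levels on geometries from B3LYP-D3(BJ)/def2-SVP. This step's barrier is 77.3 kcal/mol at B3LYP/def2-SVP and 77.2 kcal/mol at B3LYP-D3(BJ)/def2-SVP: it moves by -0.1 kcal/mol. Eight of ten of the 223 steps of its class computed alike show a move between -0.6 kcal/mol and +0.2 kcal/mol, with a median of -0.2 kcal/mol: this step lies inside that span. The class's median move is small, -0.2 kcal/mol, so it is the allowance that counts; take the barrier at B3LYP/def2-SVP of a next step computed alike and add the median of its class; the barrier at B3LYP-D3(BJ)/def2-SVP should lie within 0.4 kcal/mol of that: of the steps counted, eight of ten or more bear that out. If nothing is added, this step's barrier at B3LYP/def2-SVP is 0.1 kcal/mol off the one at B3LYP-D3(BJ)/def2-SVP; with the median added the sum reads 77.1 kcal/mol and misses by 0.1 kcal/mol: within the allowance. This step is one of the 223 steps counted.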